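`C[C:9]#[N+:8][O-:5].C1CC[C:4](=[S:2])CC1`

Five atoms, C9, N8, O5, C4 and S2, make up the ring in which the bonds change, in this reaction as drawn: `C[C:9]#[N+:8][O-:5].C1CC[C:4](=[S:2])CC1>>C[C:9]1=[N:8][O:5][C:4]2(CCCCC2)[S:2]1`.

As drawn, from left to right, this step is a 1,3-dipolar cycloaddition of a nitrile oxide to a thiocarbonyl group.

Which molecules meet? The left side holds two: acetonitrile oxide, `C[C:9]#[N+:8][O-:5]`, and cyclohexanethione, `[S:2]=[C:4]1CCCCC1`. Acetonitrile oxide has C9 triple-bonded to N8, with a positive formal charge on N8 and a negative one on O5. Cyclohexanethione has C4 in a six-membered carbocycle, double-bonded to S2.

What stands on the right? One molecule, `C[C:9]1=[N:8][O:5][C:4]2(CCCCC2)[S:2]1`, with no formal charges. Its five-membered ring and the six-membered carbocycle share C4 as a spiro atom.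

Which bonds are new, and which are gone? Two bonds form: C9-S2 and O5-C4. No bond breaks as drawn. C9-N8, triple on the left, is double on the right, and S2-C4 drops to a single bond.

What sits at the reacting atoms? A methyl group sits on C9, and C4 carries no hydrogen. O5 and S2 are terminal atoms on the left, each with a single heavy-atom partner, and each is a ring member on the right.

Both reaction energies are taken between the separate, relaxed molecules of the two sides, the reactant side's energy being taken off the product side's; the level is B3LYP-D3(BJ)/def2-SVP in the gas phase, for geometries and harmonic frequencies too; throughout this class two molecules become one; each species counts as an ideal gas at 1 atm, 298.15 K. In electronic energy the reaction energy is -42.0 kcal/mol, in free energy -25.8 kcal/mol: this step's correction comes to +16.2 kcal/mol. Two molecules end as one, so free motion has turned into vibration: the entropy term alone comes to +14.4 kcal/mol; beside the entropy term stands +1.8 kcal/mol of zero-point energy and thermal enthalpy. Leaving the class aside and counting all 22,021 computed steps in which two molecules become one, none larger than 28 non-hydrogen atoms, the median of the corrections is +18.1 kcal/mol and four in five fall between +16.1 kcal/mol and +19.7 kcal/mol; without a class to go by, the estimate is the electronic reaction energy plus 18.1 kcal/mol, give or take 2.0 kcal/mol. That margin comes from the classes counted, most of them cycloadditions, and does not hold for every class: many steps that join two molecules add only about 15 kcal/mol. Narrowed to this class (71 counted steps) the median correction is +16.5 kcal/mol and four in five fall between +15.3 kcal/mol and +18.0 kcal/mol; this step lies inside that range. With the class known, add 16.5 kcal/mol to a further step's electronic reaction energy to get the one in free energy, with a margin of 1.5 kcal/mol, that range's farthest reach from its median; neither margin says how accurate a reaction energy is at this level: each measures the spread of the correction. On this step, by the count of molecules alone, -42.0 kcal/mol plus 18.1 kcal/mol gives -23.9 kcal/mol, 1.9 kcal/mol from the computed -25.8 kcal/mol: inside the count's margin of 2.0 kcal/mol. With the class's median instead, -42.0 kcal/mol plus 16.5 kcal/mol makes -25.5 kcal/mol, 0.3 kcal/mol away from the computed -25.8 kcal/mol, inside the class's margin of 1.5 kcal/mol; on this step the class's rule is the closer of the two.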